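In the step `CC(C)C[N+:1](=[CH2:8])[CH-:5]/[CH:2]=[CH:9]/C>>CC(C)C[N:1]1[CH2:8][C@H:9](C)[CH:2]=[CH:5]1`, an isobutyl group sits on N1 and a methyl group on C9, and C8 is a methylene end carrying two hydrogens. As drawn, from left to right, this step is a 1,5-electrocyclisation of a C-vinyl azomethine ylide. The reactant is an open chain with formal charges on two neighbouring atoms: N1 is positive, and C5, which carries one hydrogen, is negative. N1 is doubly bonded to C8 and singly bonded to C5. C5 is singly bonded to C2, and C2 is doubly bonded to C9, with C5 and the methyl group drawn trans across that double bond. The product is a neutral dihydropyrrole, a five-membered ring of N1, C8, C9, C2 and C5 with no formal charge on any atom. The new bond is C8-C9, and it closes the ring. No pair of atoms bonded in the reactant is parted in the product. N1-C8 drops to a single bond, C2-C9 drops to a single bond, and C5-C2 rises to a double bond. C9 is a stereocentre in the product, bearing the methyl group, one hydrogen, C8 and C2, and it is drawn as a single enantiomer. Each reaction energy is taken between the reactant and the product, each at its lowest located minimum; one set of geometries, optimised at B3LYP-D3(BJ)/def2-SVP, serves both levels; all energies are electronic energies in the gas phase. This step's reaction energy reads -35.4 kcal/mol at B3LYP-D3(BJ)/def2-SVP and -33.0 kcal/mol at B3LYP-D3(BJ)/def2-TZVP: a shift of +2.4 kcal/mol. Within the class, over 169 counted steps, the shift has a median of +2.8 kcal/mol, eight of ten from +2.3 kcal/mol to +3.8 kcal/mol; this step, one of those counted, lies inside that span. As to a further step of the class, add 2.8 kcal/mol to its reaction energy at B3LYP-D3(BJ)/def2-SVP to estimate the one at B3LYP-D3(BJ)/def2-TZVP, allowing 1.0 kcal/mol, as far as that span reaches from the median; the margin is on the shift between the two levels alone, not on how accurate either level is. This step by the rule: -35.4 kcal/mol plus 2.8 kcal/mol comes to -32.6 kcal/mol; the calculation at B3LYP-D3(BJ)/def2-TZVP has -33.0 kcal/mol, a gap of 0.4 kcal/mol, inside the margin; if the 2.8 kcal/mol is left out, the gap comes to 2.4 kcal/mol. This step's reaction energy is better taken from ωB97M-V/def2-TZVP, which on the same geometries gives -43.9 kcal/mol.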